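As drawn in `C/[CH:5]=[CH:7]/[N-:2][N+:1]#[C:9]c1ccc([N+](=O)[O-])cc1>>C[C@@H:5]1[CH:7]=[N:2][N:1]=[C:9]1c1ccc([N+](=O)[O-])cc1`, C9 bears a para-nitrophenyl group, and C5 bears a methyl group and one hydrogen. Between these two carbons the open chain runs through N1, N2 and C7, and C7 carries one hydrogen. N1 has a formal positive charge and N2 a formal negative charge, and the two atoms stand side by side in the middle of the chain. The nitro group keeps its own pair of formal charges on both sides of the arrow, and its bonds are drawn alike in both structures.

One bond forms, C9-C5, and it joins the two ends of the chain. C7-C5 drops to a single bond, and N2-C7 rises to a double bond. C9-N1 is drawn triple on the left of the arrow and double on the right. The product holds a five-membered ring of three carbons and two nitrogens, and neither ring nitrogen carries a formal charge there.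

As drawn, from left to right, this step is a 1,5-electrocyclisation of an N-vinyl nitrile imine.

What, then, is meant by the barrier of this step? How high does the saddle point stand above the reactant, and does that figure stay put when the same structures are evaluated by another method?

A starting point is needed for these questions: the level is ωB97M-V/def2-TZVP//B3LYP-D3(BJ)/def2-SVP in the gas phase, the energies are given in electronic energy and a barrier is counted from the reactant at its lowest located minimum, unless something else is named. This step has a barrier of 13.3 kcal/mol at ωB97M-V/def2-TZVP//B3LYP-D3(BJ)/def2-SVP in the gas phase, in electronic energy, above the reactant at its lowest located minimum.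

Now the structures stay as they are, and only the method used for their energies changes. With the saddle point and the minima on both sides kept as optimised at B3LYP-D3(BJ)/def2-SVP, the barrier in electronic energy above the reactant at its lowest located minimum in the gas phase comes to 18.5 kcal/mol at B3LYP-D3(BJ)/def2-SVP, 17.9 kcal/mol at B3LYP/6-31G(d), 15.5 kcal/mol at B3LYP-D3(BJ)/6-31G(d), 15.0 kcal/mol at ωB97X-D/6-311+G(d,p) and 13.3 kcal/mol at ωB97M-V/def2-TZVP.

Three comparisons start from the level at which the geometries themselves were optimised. From B3LYP-D3(BJ)/def2-SVP to B3LYP/6-31G(d)//B3LYP-D3(BJ)/def2-SVP the barrier, counted from the reactant at its lowest located minimum, moves by 0.6 kcal/mol: the two values count as about the same; both barriers are in electronic energy in the gas phase. In the second comparison, from B3LYP-D3(BJ)/def2-SVP to B3LYP-D3(BJ)/6-31G(d)//B3LYP-D3(BJ)/def2-SVP the barrier, counted from the reactant at its lowest located minimum, falls by 3.0 kcal/mol; both barriers are in electronic energy in the gas phase. In the third, from B3LYP-D3(BJ)/def2-SVP to ωB97X-D/6-311+G(d,p)//B3LYP-D3(BJ)/def2-SVP the barrier, counted from the reactant at its lowest located minimum, falls by 3.5 kcal/mol; both barriers are in electronic energy in the gas phase.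

Where does the step lead once C9-C5 has closed the ring?

The step has a reaction energy of -49.8 kcal/mol at ωB97M-V/def2-TZVP//B3LYP-D3(BJ)/def2-SVP in the gas phase, in electronic energy, between the minima at the two ends of the path.

The same step has a reaction energy of -35.5 kcal/mol at B3LYP-D3(BJ)/def2-SVP in the gas phase, in electronic energy, between the minima at the two ends of the path.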